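Groups at the reacting atoms, straight off the drawing: `C[C:8](=[CH2:4])[C:6](F)=[CH2:2].FC(F)(F)[CH:7]=[O:3]>>C[C:8]1=[C:6](F)[CH2:2][C@H:7](C(F)(F)F)[O:3][CH2:4]1`. As drawn, from left to right, this step is a hetero-Diels-Alder reaction of a diene with a heterodienophile. The diene `[CH2:4]=[C:8](C)[C:6](=[CH2:2])F` has two methylene ends, C2 and C4. Each of its inner carbons carries one substituent: fluorine on C6, next to C2, and a methyl group on C8, next to C4. A single bond joins C6 and C8. The heterodienophile `[O:3]=[CH:7]C(F)(F)F` is trifluoroacetaldehyde: C7 is the carbonyl carbon, double-bonded to O3, and it carries one hydrogen and the trifluoromethyl group. The product `C[C:8]1=[C:6](F)[CH2:2][C@H:7](C(F)(F)F)[O:3][CH2:4]1` is a single molecule with a ring of six atoms, five carbons and one oxygen. Two bonds are new on this side: C2-C7 links a methylene end to the carbonyl carbon, and C4-O3 links the other methylene end to the oxygen. The three double bonds of the left side are gone: C2-C6, C8-C4 and C7-O3 each drop to a single bond. C6-C8 rises to a double bond, the one double bond of the ring. C2 and C4 are now ring methylene groups, and C7 is a stereocentre, drawn as one enantiomer. Both levels are run on one set of geometries, from B3LYP-D3(BJ)/def2-SVP; electronic energies in the gas phase are used throughout; by reaction energy is meant the difference between the separate, relaxed molecules of the two sides. At B3LYP-D3(BJ)/def2-SVP this step's reaction energy is -36.4 kcal/mol; at B3LYP-D3(BJ)/def2-TZVP it is -28.9 kcal/mol, a shift of +7.5 kcal/mol. For this class (648 counted steps), the median shift is +6.6 kcal/mol and eight of ten fall between +4.2 kcal/mol and +7.8 kcal/mol; this step, one of those counted, lies inside that span. For a further step of this class, the class's rule gives its reaction energy at B3LYP-D3(BJ)/def2-TZVP as the one at B3LYP-D3(BJ)/def2-SVP plus 6.6 kcal/mol, with a margin of 2.4 kcal/mol, that span's farthest reach from its median; that margin is on the change of level alone. Worked on this step, -36.4 kcal/mol plus 6.6 kcal/mol makes -29.8 kcal/mol; the value computed at B3LYP-D3(BJ)/def2-TZVP is -28.9 kcal/mol; the difference, 0.9 kcal/mol, is inside the margin. On the same geometries the more reliable ωB97M-V/def2-TZVP gives this step a reaction energy of -36.0 kcal/mol.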